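`C[O-:9].C[S:8](=O)(=O)[N:1]1C[CH2:6]1`

O9-C6 has to form and C6-N1 has to break: those are the demands the drawn structures make of this step, and the place to begin is with what carries each atom. One partner is methoxide, `C[O-:9]`, an anion at O9. The other partner is `C[S:8](=O)(=O)[N:1]1C[CH2:6]1`, which contains a three-membered ring. N1 and C6 are both atoms of that ring, and N1 also bears the methylsulfonyl group through S8. The third ring atom is a carbon that takes no part in the list of changing bonds.

What does the drawn product require? In `C[O:9][CH2:6]C[N-:1][S:8](C)(=O)=O` the ring is open. O9 is bonded to C6, N1 is now the anionic atom, and the methylsulfonyl group stays on N1. C6 and N1 remain joined through the other ring carbon.

That much a drawing can tell. A sceptic still has to ask what it cannot tell. How high is the barrier between these two ends? Where on the path does the transition state lie? Is there any halt on the way from ring to chain? And do the two bonds change together or one after the other?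

Each of these needs a number or a finding from a calculation, and any number needs its terms fixed. What follows is electronic energy at B3LYP-D3(BJ)/ma-def2-SVP (with p functions on hydrogen) in a conductor-like polarizable continuum model of methanol wherever nothing else is named, with each barrier counted from the complex of the two partners; the geometries were optimised in that medium too. By bond order is meant the Wiberg bond order in the IAO basis, by charge the IAO charge.

Start with the height, since everything else concerns the path across it. The calculation has the step crossing a barrier of 9.9 kcal/mol in electronic energy above the complex of the two partners at B3LYP-D3(BJ)/ma-def2-SVP (with p functions on hydrogen) in a conductor-like polarizable continuum model of methanol. Beside it stands a barrier of 9.2 kcal/mol in electronic energy above the complex of the two partners at ωB97M-V/def2-TZVP//B3LYP-D3(BJ)/ma-def2-SVP (with p functions on hydrogen) in a conductor-like polarizable continuum model of methanol.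

Where, then, is the summit? In the calculation, the transition state comes at 35% of the stretch of the path in which the bonds change. Judged by how far the bond changes have come, the transition state is early.

Is the way from ring to chain broken by a halt? The path runs in one stage.

The question of sequence is still open. At what point does each bond get through the middle of its change? C6-N1 reaches half of its change at 45% of the stretch of the path in which the bonds change, and O9-C6 reaches half of its change at 55% of that stretch.

Now to the molecule itself. C6 is the atom shared by both changing bonds, and its two distances are what to look at. On the computed path, 51% into the stretch of the path in which the bonds change, the electronic energy at B3LYP-D3(BJ)/ma-def2-SVP (with p functions on hydrogen) in a conductor-like polarizable continuum model of methanol stands at 6.5 kcal/mol above the complex of the two partners; O9-C6 is 2.06 Å long (bond order 0.42), C6-N1 is 1.91 Å long (0.41).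

One more check remains, on the same pair of distances close to the product end of the stretch. There, in the calculation, 94% into that stretch the energy stands at -26.1 kcal/mol; O9-C6 is 1.61 Å long (bond order 0.85), C6-N1 is 2.26 Å long (0.08).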